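In `C/[N:5]=[C:4](C)/[CH:6]=[C:2](/C1CC1)[CH3:1]>>C[NH:5]/[C:4](C)=[CH:6]\[C:2](C1CC1)=[CH2:1]`, how high is the climb for the moving hydrogen, and where does that hydrogen stand at the top?

Let us begin where a forecaster began, with only the structures in view. The forecaster pictured H1 being carried from one end of the chain C1, C2, C6, C4, N5 to the other in a cyclic motion.

Read the drawing alongside that thought. C1 is a methyl carbon on C2, and C2 also carries a cyclopropyl ring. C2 is double-bonded to C6, C6 is joined to C4, and C4 bears a methyl group and a double bond to N5, which carries a methyl group of its own. In the product the former H1 sits on N5, so H1-N5 forms and H1-C1 breaks. C1-C2 and C6-C4 rise to double bonds, while C2-C6 and C4-N5 drop to single bonds.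

The step drawn here, read from left to right, is a [1,5] sigmatropic shift of hydrogen from a methyl group, cis to the imine carbon and facing the lone pair of nitrogen, to the nitrogen of a 1-azadiene, giving a dienamine.

What should such a transfer cost? The forecaster reasoned that H1 would have to be shared between two ends while the chain would bend into a ring and its double bonds would stand partly broken. It reasoned that a nitrogen end should help somewhat, because H1-N5 would form readily and the product would keep its conjugation. The forecaster judged that a cyclic transition state would freeze rotors. It expected the barrier to stay below that of a purely carbon case.

And the geometry at the top? The forecaster expected H1 to sit between C1 and N5 and a little closer to N5, since it thought a bond to nitrogen would be intrinsically the shorter one. The forecaster concluded that this even sharing would make the transition state central.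

Now to the calculation, with a note on its energies: unless the sentence names something else, read every energy as free energy (harmonic, 1 atm) at ωB97X-D/def2-SVP on geometries from B3LYP-D3(BJ)/def2-SVP in the gas phase and every barrier as measured from the minimum at the reactant end of the path.

What does the calculation give for the climb? On the geometries optimised at B3LYP-D3(BJ)/def2-SVP, the saddle point's and those of the minima on both sides, the barrier in free energy (harmonic, 1 atm) above the minimum at the reactant end of the path in the gas phase comes to 21.3 kcal/mol at B3LYP-D3(BJ)/def2-SVP, 24.8 kcal/mol at M06-2X/def2-TZVP, 19.4 kcal/mol at PBE0-D3(BJ)/def2-SVP, 25.6 kcal/mol at ωB97M-V/def2-TZVP and 22.9 kcal/mol at ωB97X-D/def2-SVP. The blind forecast of 32.0 kcal/mol for the barrier in free energy (harmonic, 1 atm) above the minimum at the reactant end of the path at ωB97X-D/def2-SVP//B3LYP-D3(BJ)/def2-SVP in the gas phase proved 9.1 kcal/mol too high.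

The step as drawn carries a reaction energy that comes to 3.3 kcal/mol between the minima at the two ends of the path, in free energy (harmonic, 1 atm) at ωB97X-D/def2-SVP//B3LYP-D3(BJ)/def2-SVP in the gas phase.

What of a continuum medium around the molecule? Going from the gas phase to the SMD (solvation model based on density) continuum model of acetonitrile at B3LYP-D3(BJ)/def2-SVP, in electronic energy, moves the barrier, counted from the reactant at its lowest located minimum, by 0.1 kcal/mol: the two values count as about the same. Going from the gas phase to the SMD (solvation model based on density) continuum model of toluene at B3LYP-D3(BJ)/def2-SVP, in electronic energy, moves the barrier, counted from the reactant at its lowest located minimum, by 0.0 kcal/mol: the two values count as about the same.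

Turn now to the moving hydrogen, beginning with the bond it leaves. The optimised reactant has H1-C1 at 1.10 Å at the reactant end of the path, and the saddle point has H1-C1 at 1.38 Å at the transition state. The forecast of 1.42 Å for H1-C1 proved 0.04 Å too long, which counts as a hit.

On the nitrogen side, the saddle point shows H1-N5 at 1.33 Å. The forecast of 1.32 Å for H1-N5 proved 0.01 Å too short, which counts as a hit. The computed product has H1-N5 at 1.02 Å at the product end of the path.

Bond orders and charges come next, and here by bond order is meant the Wiberg bond order in the IAO basis, by charge the IAO charge, at B3LYP-D3(BJ)/def2-SVP.

Take the charges on the three atoms that handle the hydrogen. H1 carries 0.16 e on H1 at the reactant end of the path and 0.21 e on H1 at the transition state. C1 carries -0.39 e on C1 at the reactant end of the path and -0.47 e on C1 at the transition state. N5 carries -0.31 e on N5 at the reactant end of the path and -0.29 e on N5 at the transition state.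

At the saddle point the two bonds to hydrogen stand at a bond order of 0.43 for H1-N5 and a bond order of 0.46 for H1-C1. Along the chain the calculation finds a bond order of 1.30 for C1-C2 and a bond order of 1.31 for C6-C4. The remaining two entries are a bond order of 1.44 for C2-C6 and a bond order of 1.51 for C4-N5.

How far has each bond to hydrogen travelled by then? H1-N5 has covered 49% of the way to its product bond order, and H1-C1 has covered 52% of the way to its product bond order. H1-C1 and H1-N5 are about equally far along at the transition state. On average the two forming and breaking bonds stand at 51% of their change in bond order at the transition state, and the computed path has a synchronicity of 0.97 at the transition state. Along the path the bonds change in one stage.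

That leaves the look of the saddle point. The blind forecast that the transition state would be central holds: this is a central transition state.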